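`C/[N:2]=[C:3](/C)[C:5](N)=[C:4](N)N`

A: Take the ring of four reacting atoms at the saddle point, N2, C3, C5 and C4, in the step `C/[N:2]=[C:3](/C)[C:5](N)=[C:4](N)N>>C[N:2]1[C:4](N)(N)[C:5](N)=[C:3]1C`.

B: Start with the drawn structures. What is bonded to what on the left?

A: An open chain. N2 carries a methyl group and is double-bonded to C3, which carries the other methyl group. C3 is joined to C5, which bears one amino group, and C5 is double-bonded to C4, which bears two amino groups.

B: And on the right?

A: C4-N2 forms, and that new bond closes the ring of the product. C5-C4 drops to a single bond, C5-C3 rises to a double bond, and C3-N2 drops to a single bond. N2 ends up bonded to C3, C4 and its methyl group, and C4 keeps both amino groups.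

B: Where do the geometries come from?

A: The saddle point and the minima on both sides were optimised at B3LYP-D3(BJ)/def2-SVP in gas phase. M06-2X/def2-TZVP and ωB97M-V/def2-TZVP are single points on those same structures.

B: Two questions are open, then. What does each of those two levels do to the barrier, and how high is the barrier at each one?

A: A word on the convention first: energies are given in electronic energy at B3LYP-D3(BJ)/def2-SVP in the gas phase, unless something else is named, and a barrier is counted from the minimum at the reactant end of the path. Now the first shift: set against B3LYP-D3(BJ)/def2-SVP, M06-2X/def2-TZVP//B3LYP-D3(BJ)/def2-SVP raises the barrier, counted from the minimum at the reactant end of the path, by 4.4 kcal/mol, both in electronic energy in the gas phase.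

B: And the second shift?

A: Set against B3LYP-D3(BJ)/def2-SVP, ωB97M-V/def2-TZVP//B3LYP-D3(BJ)/def2-SVP raises the barrier, counted from the minimum at the reactant end of the path, by 2.2 kcal/mol, both in electronic energy in the gas phase.

B: Those are differences. How high are the barriers themselves?

A: Keeping the structures of the saddle point and of the minima on both sides as B3LYP-D3(BJ)/def2-SVP gave them, the barrier in electronic energy above the minimum at the reactant end of the path in the gas phase is 44.7 kcal/mol at B3LYP-D3(BJ)/def2-SVP, 49.2 kcal/mol at M06-2X/def2-TZVP and 47.0 kcal/mol at ωB97M-V/def2-TZVP.

B: Now the two ends of the path. What separates the minima?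

A: The calculation starts from a reaction energy of 20.4 kcal/mol in electronic energy between the minima at the two ends of the path at B3LYP-D3(BJ)/def2-SVP in the gas phase. Next comes a reaction energy of 18.2 kcal/mol in electronic energy between the minima at the two ends of the path at M06-2X/def2-TZVP//B3LYP-D3(BJ)/def2-SVP in the gas phase. The last entry is a reaction energy of 16.6 kcal/mol in electronic energy between the minima at the two ends of the path at ωB97M-V/def2-TZVP//B3LYP-D3(BJ)/def2-SVP in the gas phase.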